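The forecaster had the two structures and the bonds that change, and no number of the calculation. It could see which atoms carry which groups; it could see no energy, no length and no charge. As drawn, from left to right, this step is a [2+2] cycloaddition of two ketenes to a cyclobutane-1,3-dione. Partner A is `CO[CH:5]=[C:2]=O`, which bears C2 and C5, and partner B is `C[C:8](C)=[C:6]=O`, which bears C6 and C8. C5 carries the methoxy group and one hydrogen, and C8 carries the two methyl groups. C2 and C6 each bear a doubly bonded oxygen. The new bonds are C5-C6 and C2-C8, and C5-C2 and C8-C6 each drop to a single bond. The product is a four-membered ring with two ketone groups.

From these structures the forecaster reasoned that the methoxy group would push electron density onto C5 and make that end the better nucleophile, but that reason is mistaken: a methoxy group donates towards the far carbon of the double bond, and C5 is nucleophilic through the ketene's own polarisation. It thought that C6 would remain strongly electrophilic with no donor attached. The forecaster concluded that C5 should attack C6, so that C5-C6 would be fairly short at the transition state and C2-C8 would remain long. The forecaster reasoned that closing a four-membered ring and bending two cumulenes would cost energy, and that the match of nucleophile and electrophile would lower that cost. The two methyl groups were expected to help by stabilising developing positive character at C8. The forecaster argued that the step would release much energy, so that the transition state should not be late. The forecaster judged that the transition state would be central overall.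

The ring of the product gives the yardstick for the geometry, with a C5-C6 distance of 1.55 Å at the product end of the path and a C2-C8 distance of 1.55 Å. The optimised saddle point has a C5-C6 distance of 1.78 Å at the transition state. The forecast of 2.05 Å for C5-C6 was 0.27 Å too long. Then comes the other forming bond, with a C2-C8 distance of 2.89 Å. The forecast of 2.60 Å for C2-C8 was 0.29 Å too short.

The energies of the step are the next question. The level is ωB97M-V/def2-TZVP//B3LYP-D3(BJ)/def2-SVP in the gas phase and the energies are given in enthalpy, unless something else is named; a barrier is counted from the separated molecules. For the whole step the calculation arrives at a reaction energy in enthalpy between the separate, relaxed molecules of the two sides at ωB97M-V/def2-TZVP//B3LYP-D3(BJ)/def2-SVP in the gas phase that comes to -34.4 kcal/mol. The climb to the saddle point comes out as a barrier in enthalpy above the separated molecules at ωB97M-V/def2-TZVP//B3LYP-D3(BJ)/def2-SVP in the gas phase that comes to 17.8 kcal/mol. The blind forecast of 23.0 kcal/mol for the barrier in enthalpy above the separated molecules at ωB97M-V/def2-TZVP//B3LYP-D3(BJ)/def2-SVP in the gas phase was 5.2 kcal/mol too high.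

The frontier orbitals of the separate molecules come next. Partner A has the HOMO of partner A at -6.2 eV at B3LYP-D3(BJ)/def2-SVP and the LUMO of partner A at -1.6 eV at B3LYP-D3(BJ)/def2-SVP. Partner B has the HOMO of partner B at -5.9 eV at B3LYP-D3(BJ)/def2-SVP and the LUMO of partner B at -0.8 eV at B3LYP-D3(BJ)/def2-SVP. The gap from the HOMO of partner A to the LUMO of partner B at B3LYP-D3(BJ)/def2-SVP, 5.3 eV, is larger than the gap from the HOMO of partner B to the LUMO of partner A at B3LYP-D3(BJ)/def2-SVP, 4.3 eV.

The electrons at the saddle point can then be followed atom by atom. By bond order is meant the Wiberg bond order in the IAO basis, by charge the IAO charge, at B3LYP-D3(BJ)/def2-SVP. The calculation assigns -0.16 e on C5 at the reactant end of the path and -0.04 e on C5 at the transition state. For C2 the pair is 0.39 e on C2 at the reactant end of the path and 0.49 e on C2 at the transition state. On partner B, C8 has -0.18 e on C8 at the reactant end of the path and -0.14 e on C8 at the transition state, and C6 has 0.40 e on C6 at the reactant end of the path and 0.26 e on C6 at the transition state. Between the molecules, partner A has given up 0.38 e of charge at the transition state, and partner B has taken up 0.38 e of charge at the transition state.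

The last question is the look of the transition state. The two bonds that form have a bond order of 0.58 for C5-C6 at the transition state and a bond order of 0.08 for C2-C8. The two carbon-carbon bonds of the ketene units have a bond order of 1.24 for C5-C2 and a bond order of 1.49 for C8-C6. C5-C6 has covered 64% of the way to its product bond order, and C2-C8 has covered 8% of the way to its product bond order. The two forming bonds are related by a synchronicity of 0.22 at the transition state. On average the two forming bonds stand at 36% of their change in bond order at the transition state. The blind forecast that the transition state would be central does not hold: the transition state is early.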